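`COC(OC)[C@H:2]([C:4]#[C:6]C)[O:7][S:1]C`

In the reactant, C2 bears one hydrogen and a dimethoxymethyl group, and it is bonded to O7 and to the alkyne carbon C4. O7 is bonded to S1, which carries a methyl group, and the far alkyne carbon C6 carries a methyl group as well. The reaction as drawn is `COC(OC)[C@H:2]([C:4]#[C:6]C)[O:7][S:1]C>>COC(OC)[CH:2]=[C:4]=[C:6](C)[S@@:1](C)=[O:7]`. As drawn, from left to right, this step is a [2,3]-sigmatropic rearrangement of a propargylic sulfenate to an allenyl sulfoxide. In the drawing, C6-S1 forms and C2-O7 breaks. C4-C2 rises to a double bond, O7-S1 rises to a double bond, and C6-C4 goes from a triple to a double bond. At the transition state, the reacting atoms form a ring of five atoms.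

The forecaster reasoned that the acetal group on C2 would lower the barrier a little. The forecaster reasoned that the methyl group on C6 would raise it slightly. It judged that the two effects would roughly cancel. It also expected the linear alkyne to bend in the transition structure, at some cost to the barrier. The forecaster reasoned that the strong sulfoxide bond would outweigh the cost of the less stable allene, so the step should be clearly downhill.

For the energies, the level is ωB97M-V/def2-TZVP//B3LYP-D3(BJ)/def2-SVP in the gas phase, the energies are given in electronic energy and a barrier is counted from the reactant at its lowest located minimum, unless something else is named. The calculation finds a barrier that comes to 23.5 kcal/mol above the reactant at its lowest located minimum, in electronic energy at ωB97M-V/def2-TZVP//B3LYP-D3(BJ)/def2-SVP in the gas phase. The blind forecast of 20.0 kcal/mol for the barrier in electronic energy above the reactant at its lowest located minimum at ωB97M-V/def2-TZVP//B3LYP-D3(BJ)/def2-SVP in the gas phase was 3.5 kcal/mol too low.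

The first correction to this bare value gives a barrier that comes to 22.1 kcal/mol above the reactant at its lowest located minimum, in electronic energy with zero-point energy at ωB97M-V/def2-TZVP//B3LYP-D3(BJ)/def2-SVP in the gas phase. The enthalpy of activation is the enthalpy difference between the saddle point and the reactant: the electronic energy difference with the zero-point and thermal energy terms taken in. For this step, the calculation places it as a barrier that comes to 21.7 kcal/mol above the reactant at its lowest located minimum, in enthalpy at ωB97M-V/def2-TZVP//B3LYP-D3(BJ)/def2-SVP in the gas phase. Next comes a barrier that comes to 23.3 kcal/mol above the reactant at its lowest located minimum, in free energy (harmonic, 1 atm) at ωB97M-V/def2-TZVP//B3LYP-D3(BJ)/def2-SVP in the gas phase. The treatment of the low modes yields a barrier that comes to 22.6 kcal/mol above the reactant at its lowest located minimum, in free energy (low modes after Grimme, 1 atm) at ωB97M-V/def2-TZVP//B3LYP-D3(BJ)/def2-SVP in the gas phase. A change of standard state brings a barrier that comes to 23.3 kcal/mol above the reactant at its lowest located minimum, in free energy (harmonic, 1 M) at ωB97M-V/def2-TZVP//B3LYP-D3(BJ)/def2-SVP in the gas phase. The same change, applied to the low-mode value, brings a barrier that comes to 22.6 kcal/mol above the reactant at its lowest located minimum, in free energy (low modes after Grimme, 1 M) at ωB97M-V/def2-TZVP//B3LYP-D3(BJ)/def2-SVP in the gas phase.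

The step closes with a reaction energy that comes to -2.3 kcal/mol between the reactant and the product, each at its lowest located minimum, in electronic energy at ωB97M-V/def2-TZVP//B3LYP-D3(BJ)/def2-SVP in the gas phase. The blind forecast of -16.0 kcal/mol for the reaction energy in electronic energy between the reactant and the product, each at its lowest located minimum at ωB97M-V/def2-TZVP//B3LYP-D3(BJ)/def2-SVP in the gas phase was 13.7 kcal/mol too low. The path carries a reaction energy that comes to -0.6 kcal/mol between the minima at the two ends of the path, in electronic energy at ωB97M-V/def2-TZVP//B3LYP-D3(BJ)/def2-SVP in the gas phase. The same path also shows a reaction energy that comes to 8.7 kcal/mol between the minima at the two ends of the path, in electronic energy at B3LYP-D3(BJ)/def2-SVP in the gas phase.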